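Which groups sit at the reacting atoms of `[CH:8]#[N+:5][S-:4].C[C:1]1=[CH:3]CCCC1=O>>C[C@@:1]12C(=O)CCC[C@@H:3]1[S:4][N:5]=[CH:8]2`? In the ring ketone `C[C:1]1=[CH:3]CCCC1=O`, C1 carries the methyl group and is joined to the ketone carbon. C3, at the other end of the ring double bond, carries one hydrogen and is joined to a ring methylene. In the three-atom chain `[CH:8]#[N+:5][S-:4]`, C8 carries one hydrogen, N5 stands in the middle with a formal plus charge, and S4 ends the chain with a formal minus charge.

Which end of the chain goes to which alkene carbon? The chain offers two ends, C8 and S4, and the ring double bond offers two carbons, C1 and C3. As drawn, the carbon end goes to the methyl-bearing carbon and the sulfur end goes to the carbon with the hydrogen: C8-C1 forms, and S4-C3 forms.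

What becomes of the bonds already present? Two bonds form and none breaks. C1-C3 drops to a single bond. C8-N5 is drawn triple on the left of the arrow and double on the right.

What does the product look like? In `C[C@:1]12[CH:8]=[N:5][S:4][C@H:3]1CCCC2=O`, a five-membered ring made of C1, C3, S4, N5 and C8 shares one edge, C1-C3, with the six-membered carbon ring. C1 now carries four carbons: the methyl group, the ketone carbon, C3 and C8. C3 carries S4, its hydrogen, C1 and the ring methylene. The ketone group remains in place next to C1, and S4 and N5 remain joined to each other.

How high is the saddle point between these structures?

Each number in a solvent rests on single points at the gas-phase geometries, in electronic energy at B3LYP-D3(BJ)/def2-SVP, and is set against the gas phase; the barrier is counted from the complex of the two partners; up to 0.5 kcal/mol counts as about the same.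

The calculation gives a barrier of 11.4 kcal/mol in the gas phase.

The conductor-like model raises the barrier by 0.1 kcal/mol in acetonitrile and leaves it unchanged to the tenth of a kcal/mol in toluene: both count as about the same as in the gas phase.

SMD leaves the barrier unchanged to the tenth of a kcal/mol in acetonitrile and raises it by 0.2 kcal/mol in toluene: both count as about the same as in the gas phase.

For each solvent the two continuum models, the conductor-like one and SMD, give barriers within 0.5 kcal/mol of each other.

By charge is meant the IAO charge.

The labelled atoms are C1 and C3 of the ring double bond and C8, N5 and S4 of the chain; at them C8-C1 and S4-C3 form, C1-C3 drops to a single bond, and C8-N5 is drawn triple in the reactant and double in the product.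

Signs aside, the labelled atoms bear about as much charge at the transition state as at the reactant end of the path.

In every 100 steps computed alike whose labelled atoms bear about as much charge, signs aside, at the transition state, acetonitrile in the conductor-like model lowers the barrier in 47, raises it in 18 and leaves it about the same in 35: this step belongs to the 35 with about the same barrier; in SMD acetonitrile leaves this step's barrier about the same.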